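The bonds that have to be made, and those that have to change their order, can be read from the labelled reaction `C/[CH:5]=[O+:1]/[O-:3].CO/[CH:6]=[CH:7]/[N+](=O)[O-]>>CO[C@@H:6]1[C@@H:5](C)[O:1][O:3][C@H:7]1[N+](=O)[O-]`. As drawn, from left to right, this step is a 1,3-dipolar cycloaddition of a carbonyl oxide to an alkene. Two bonds form: C5-C6 and O3-C7. No bond is drawn as breaking outright: C5-O1 drops to a single bond, and C6-C7 drops to a single bond.

The carbonyl oxide `C/[CH:5]=[O+:1]/[O-:3]` supplies a chain of three reacting atoms: C5, O1 and O3. C5 carries a methyl group and a hydrogen and is doubly bonded to O1. O1 carries a formal positive charge and is singly bonded to O3, which carries a formal negative charge and has no further substituent. The methyl group and O3 are drawn trans across the double bond between C5 and O1.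

The alkene `CO/[CH:6]=[CH:7]/[N+](=O)[O-]` supplies the two reacting atoms C6 and C7. C6 carries a methoxy group and a hydrogen, and C7 carries a nitro group and a hydrogen. The methoxy and nitro groups are drawn trans across the double bond between C6 and C7.

The product `CO[C@@H:6]1[C@@H:5](C)[O:1][O:3][C@H:7]1[N+](=O)[O-]` contains a saturated five-membered ring of three carbons and two adjacent oxygens. Going round that ring, the sequence of atoms is C5, O1, O3, C7, C6, and back to C5. Each substituent stays on its own carbon: the methyl group on C5, the methoxy group on C6 and the nitro group on C7. The carbon with the methoxy group is therefore bonded to the carbon with the methyl group, and the carbon with the nitro group is bonded to O3. The bond between the two oxygens of the carbonyl oxide stays in place, and the formal charges on O1 and O3 are gone in the product. The nitro group keeps its formal charges as drawn. C5, C6 and C7 are stereocentres in the product, each with its configuration drawn. The transition state of this step has the endo shape. How far have C5-C6 and O3-C7 come at that saddle point?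

At B3LYP-D3(BJ)/def2-SVP in the gas phase: electronic energies, counted from the complex of the two partners; a bond's progress is the share made of its change in Wiberg bond order between the path's two ends. The barrier comes to 14.7 kcal/mol, the reaction energy to -36.5 kcal/mol. The saddle point in numbers: C5-C6 2.23 Å (bond order 0.31) and O3-C7 2.17 Å (bond order 0.26). 28%: so far, on the mean, the two forming bonds have come at the saddle point; over 97 steps of the class, computed alike, the median is 21%, and the middle eight tenths run from 17% to 27%: this step lies at the upper edge of that span, within a point of its end. Cut in two at their median reaction energy, -52.6 kcal/mol, these steps part so: the more downhill half has its saddle points at a median of 20%, the other half at 25%: in this class the bonds have come less far at the saddle points of the more downhill steps; this step is of the less downhill half. Its class beside two others computed alike, in the order of their median reaction energies; each gives that median and the median of how far the bonds have come at the saddle points: this step's class, 97 steps: -52.6 kcal/mol, 21%; an uncatalysed four-centre hydrosilylation of carbon dioxide, 43 steps: -12.1 kcal/mol, 49%; a 1,2-shift of silicon from carbon to oxygen in an acylsilane, 48 steps: +32.2 kcal/mol, 56%. On a next step of this step's class allow for 6 points to either side of the class's median: eight of ten or more of its steps lie within that; less far the more downhill that next step is.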